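The forecaster had before it two drawn molecules, the list of bonds that change, the shape of the path and the level of theory. It had no energy, no distance and no bond order from the calculation. The reaction is `CC[c:2]1o[cH:5][cH:6][cH:8]1.NC(=O)[CH:9]=[CH2:4]>>CC[C@:2]12O[C@H:5]([CH:6]=[CH:8]1)[CH2:4][C@@H:9]2C(N)=O`, and partner A is `CC[c:2]1[cH:8][cH:6][cH:5]o1`, which bears C2, C5, C6 and C8, and partner B is `[CH2:4]=[CH:9]C(N)=O`, which bears C4 and C9.

What do the drawings alone say? Partner A is a five-membered ring with one oxygen atom, and its ethyl group stands on C2. Partner B is a terminal alkene, with the amide group on C9 and a methylene end at C4. C2-C9 forms and C5-C4 forms, so a bicyclic product with an oxygen bridge results. C8-C6 rises to a double bond, while C2-C8, C6-C5 and C9-C4 each drop to a single bond. At the transition state the reacting atoms form a ring of six atoms, and the path is the endo one, with the amide carbonyl group s-cis to the reacting C9-C4 double bond.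

How high would the barrier be? The forecaster reasoned that the ring of partner A would give up some of its own stabilisation on the way to the saddle point, and that this should make the climb costlier than for an open diene. It thought the amide group would pull on electrons only mildly, so it expected a moderate barrier.

Which of the two new bonds would be the longer one at the saddle point? The forecaster reasoned that C2 and C9 are the two substituted carbons, and that the bond between them should lag. It expected C5-C4, between the unsubstituted ring carbon and the methylene end, to be the more advanced and the shorter of the two.

Where on the path would the saddle point lie? The forecaster argued that the lost stabilisation of the ring and a weak release of energy should push the transition state away from the reactant side, and it guessed a central one.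

Now the geometry from the calculation. The optimised saddle point has a single imaginary frequency of 504i cm-1, and the path has a single stage. Between the two substituted carbons it shows a C2-C9 distance of 2.33 Å at the transition state. On this distance, the forecast of 2.48 Å for C2-C9 was 0.15 Å too long, which counts as a hit.

The other new bond comes next. The same structure has a C5-C4 distance of 1.95 Å. The forecast of 2.15 Å for C5-C4 was 0.20 Å too long.

The energy needs a convention: barriers are counted from the separated molecules; unless something else is named they are given in electronic energy, in the gas phase, at ωB97M-V/def2-TZVP//B3LYP-D3(BJ)/def2-SVP. Other functionals on the same geometry give, for instance, a barrier of 14.4 kcal/mol in electronic energy above the separated molecules at M06-2X/6-311+G(d,p)//B3LYP-D3(BJ)/def2-SVP in the gas phase. The climb comes out as a barrier of 16.5 kcal/mol in electronic energy above the separated molecules at ωB97M-V/def2-TZVP//B3LYP-D3(BJ)/def2-SVP in the gas phase. As to its height, the blind forecast of 19.5 kcal/mol for the barrier in electronic energy above the separated molecules at ωB97M-V/def2-TZVP//B3LYP-D3(BJ)/def2-SVP in the gas phase was 3.0 kcal/mol too high.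

What does this climb consist of? Bending the two molecules takes 21.3 kcal/mol of electronic energy to distort partner A into its transition-state shape at B3LYP-D3(BJ)/def2-SVP in the gas phase and 12.9 kcal/mol of electronic energy to distort partner B into its transition-state shape at B3LYP-D3(BJ)/def2-SVP in the gas phase. Against that stands an electronic interaction energy of -21.4 kcal/mol between the two distorted partners at the transition state at B3LYP-D3(BJ)/def2-SVP in the gas phase.

How far have the bonds come at the saddle point? A word on terms: by bond order is meant the Wiberg bond order in the IAO basis, by charge the IAO charge, at B3LYP-D3(BJ)/def2-SVP. In these terms C2-C9 stands at 33% of its change in bond order at the transition state, and C5-C4 stands at 55% of its change in bond order. For the pair, the two forming bonds have made 44% of their change in bond order on average. Regarding the place of the saddle point on the path, the blind forecast that the transition state would be central holds: this is a central transition state.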